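`C/[C:7]([CH:4]=[CH2:1])=[CH:2]\COC/[CH:9]=[CH:5]/F`

I start with the drawing. C5 carries a fluorine. C9 is its partner in the double bond. C9 also carries a methylene, and from there an ether oxygen and a second methylene run to C2. C2 is double-bonded to C7. C7 carries a methyl group. C4 sits on C7, and C1 is a bare methylene end on C4. Here is the step as drawn: `C/[C:7]([CH:4]=[CH2:1])=[CH:2]\COC/[CH:9]=[CH:5]/F>>C[C:7]1=[CH:4][CH2:1][C@H:5](F)[C@H:9]2COC[C@H:2]12`.

The step drawn here, read from left to right, is an intramolecular Diels-Alder reaction.

I count the changes. Two bonds form, C1-C5 and C2-C9. C4-C7 rises to a double bond. C1-C4, C7-C2 and C5-C9 each drop to a single bond. The product as drawn holds a six-membered carbon ring and a five-membered ring with the ether oxygen in it. The saddle point here has a trans ring fusion.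

A forecaster with only these structures would begin with the two partners. The forecaster thought neither partner was strongly activated. It reasoned that the tether would pay the entropic cost, and that the short tether would add a penalty of its own. The forecaster judged the barrier from those points. The forecaster reasoned that the tether would hold C9 close to C2. It thought the methyl group on C7 would enrich C2. It expected C2-C9 to run ahead of C1-C5. The forecaster assumed little net driving force from the substituents. It expected a central transition state. It expected one stage too.

Now I walk the path, and I fix my terms. Unless something else is named, barriers are counted from the minimum at the reactant end of the path and given in electronic energy, in the gas phase, at B3LYP-D3(BJ)/def2-SVP. The bond orders are of Wiberg's kind, in the IAO basis. I pick C1-C5 and C2-C9 as my two gauges, and in the calculation, at 4% of the stretch of the path in which the bonds change, the electronic energy at B3LYP-D3(BJ)/def2-SVP in the gas phase is 14.3 kcal/mol above the minimum at the reactant end of the path, with C1-C5 at 2.77 Å (bond order 0.05), C2-C9 at 2.57 Å (0.06).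

Where does the transition state lie? 44% of the stretch of the path in which the bonds change lies before the transition state. On its position, the blind forecast that the transition state would be central does not hold: judged by how far the bond changes have come at the transition state, 33% on average (under 40% early, over 60% late), the transition state is early; the per cent of the stretch says where it lies on the way, which is another measure.

How high is the saddle point? The calculation gives a 28.1 kcal/mol barrier at ωB97M-V/def2-TZVP//B3LYP-D3(BJ)/def2-SVP in the gas phase, in electronic energy, above the minimum at the reactant end of the path. Beside that stands a 22.8 kcal/mol barrier at B3LYP-D3(BJ)/def2-SVP in the gas phase, in electronic energy, above the minimum at the reactant end of the path. The blind forecast of 27.0 kcal/mol for the barrier in electronic energy above the minimum at the reactant end of the path at B3LYP-D3(BJ)/def2-SVP in the gas phase lies 4.2 kcal/mol over the calculated value.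

Do the two new bonds change one after the other? The blind forecast that C2-C9 would change before C1-C5 along the path does not hold: along the path C2-C9 and C1-C5 change together. C2-C9 and C1-C5 are about equally far along at the transition state.

How many stages does the path have? The blind forecast that the path would run in one stage holds: the path runs in one stage.

Next I check C1-C5 and C2-C9 again: at 50% of the stretch of the path in which the bonds change, the electronic energy at B3LYP-D3(BJ)/def2-SVP in the gas phase is 22.0 kcal/mol above the minimum at the reactant end of the path, with C1-C5 at 2.24 Å (bond order 0.43), C2-C9 at 2.13 Å (0.43).

The path goes on beyond the point at 50% of that stretch: the energy there is still 61.9 kcal/mol above the minimum at the product end of the path. Overall, the calculation yields a reaction energy of -39.9 kcal/mol at B3LYP-D3(BJ)/def2-SVP in the gas phase, in electronic energy, between the minima at the two ends of the path.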